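The forecaster thought at once of a four-centre exchange. It pictured two single bonds given up and two made around a ring of four reacting atoms.

What do the drawn structures say? The reactant is `[H]/N=[C:7](/C[CH2:9][C:6](C)=O)[NH2:4]`. C7 carries the amino nitrogen N4 and an imine nitrogen. C6 is the ketone carbon, bonded to the methylene carbon C9. One further methylene carbon stands between C9 and C7. The products are `N=[C:7]1C[CH2:9]1` and `C[C:6](=O)[NH2:4]`. Between these pictures C9-C7 forms and C6-N4 forms, while C9-C6 breaks and C7-N4 breaks. The new C9-C7 bond closes a ring of three carbons, and N4 sits on C6 in the amide.

How high did the forecaster think the barrier would be? The forecaster reasoned that overlap around a ring of four reacting atoms would be poor. It reasoned that the ring-closing bond would have to be built at an awkward angle to the chain. The forecaster judged that the attack of N4 on the ketone carbon would help, and that the amide product would keep the energy balance moderate. It thought that the shift of an alkyl carbon from a carbonyl carbon to the amidine carbon would get little assistance, so it expected a barrier above those of ordinary polar additions.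

What geometry did it picture? The forecaster expected C7-N4 to be clearly stretched and C9-C7 to be still long at the saddle point. It assumed that making and breaking would each be about equally incomplete. With the moderate energy change it assumed, it concluded that the transition state should be central.

What does the saddle point look like in the calculation? The geometry has C9-C7 at 1.83 Å and C6-N4 at 1.52 Å and C9-C6 at 2.58 Å and C7-N4 at 1.58 Å at the transition state.

How far has each bond changed there? For what follows, charges are IAO charges and bond orders are Wiberg bond orders in the IAO basis, at B3LYP-D3(BJ)/def2-SVP on the data set's geometries. On the two breaking bonds: C9-C6 stands at 86% of its change in bond order at the transition state, and C7-N4 stands at 38% of its change in bond order. On the two forming bonds: C6-N4 stands at 69% of its change in bond order, and C9-C7 stands at 52% of its change in bond order. Over all four, on average the four forming and breaking bonds stand at 61% of their change in bond order. The calculation also gives a synchronicity of 0.82 at the transition state.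

Where does the charge sit? The calculation puts a charge of -0.45 e on C9 at the transition state and a charge of 0.44 e on C6.

Now the energies. For these, the level is B3LYP-D3/TZVP in the gas phase and the energies are given in electronic energy, unless something else is named; a barrier is counted from the reactant as the data set optimised it on its own. The RGD1 data set gives the energies, at B3LYP-D3/TZVP; ours, on the set's geometries, are the bond orders and charges, at B3LYP-D3(BJ)/def2-SVP; the set assigned the saddle point to this reaction with a trained classifier, and it reports no path followed from it at a DFT level. The calculation gives a 94.0 kcal/mol barrier in electronic energy at B3LYP-D3/TZVP in the gas phase (above the reactant as the data set optimised it on its own). For the balance of the two sides it gives a 39.6 kcal/mol reaction energy in electronic energy at B3LYP-D3/TZVP in the gas phase (between the molecules of the two sides, each as the data set optimised it on its own). The back reaction has a 54.4 kcal/mol reverse barrier in electronic energy at B3LYP-D3/TZVP in the gas phase (above the separate products, each as the data set optimised it on its own).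

What became of the forecast, item by item? On the barrier: the blind forecast of 62.0 kcal/mol for the barrier in electronic energy at B3LYP-D3/TZVP in the gas phase (above the reactant as the data set optimised it on its own) lies 32.0 kcal/mol under the calculated value. On the ring-closing bond: the blind forecast of 2.05 Å for C9-C7 at the transition state is 0.22 Å longer than the calculated value. On the bond between amidine carbon and amino nitrogen: the forecast of 1.95 Å for C7-N4 is 0.37 Å longer than the calculated value. On the position of the saddle point: the blind forecast that the transition state would be central does not hold: this is a late transition state.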